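Which number do I quote as the barrier of this step, when several are going around?

Let us start with the groups on the reacting atoms, as drawn in `CC(C)(c1ccoc1)[C:1]#[CH:2].C1CO[BH:5]O1>>CC(C)(c1ccoc1)[C:1](=[CH2:2])[B:5]1OCCO1`. C1 is one end of the triple bond, and it carries a carbon that bears two methyl groups and a furan ring. C2 is the other end, and it carries one hydrogen. The second partner is a five-membered ring of boron, two oxygens and two carbons. In that partner, B5 holds H5 and the two ring oxygens. Two bonds form and one breaks: C1-B5 forms, C2-H5 forms, and B5-H5 breaks.

As drawn, from left to right, this step is a hydroboration of an alkyne by a free monomeric borane, boron and hydrogen adding to one side over four centres.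

Now the open questions. How high is the saddle point of this step? Which kind of energy are we quoting, and from which starting point do we count? We need a convention before any number can mean anything.

The setting, unless another is named: electronic energy, ωB97M-V/def2-TZVP//B3LYP-D3(BJ)/def2-SVP, the gas phase, with a barrier measured from the separated molecules. On that convention, the step has a 33.2 kcal/mol barrier at ωB97M-V/def2-TZVP//B3LYP-D3(BJ)/def2-SVP in the gas phase, in electronic energy, above the separated molecules.

Now we walk through the kinds of energy, one at a time. Zero-point energy is the vibrational energy that a molecule keeps even in its ground state. With that term, the step has a 33.5 kcal/mol barrier at ωB97M-V/def2-TZVP//B3LYP-D3(BJ)/def2-SVP in the gas phase, in electronic energy with zero-point energy, above the separated molecules. Enthalpy comes next, and the calculation finds a 32.9 kcal/mol barrier at ωB97M-V/def2-TZVP//B3LYP-D3(BJ)/def2-SVP in the gas phase, in enthalpy, above the separated molecules. What about free energy? Here the step shows a 46.3 kcal/mol barrier at ωB97M-V/def2-TZVP//B3LYP-D3(BJ)/def2-SVP in the gas phase, in free energy (harmonic, 1 atm), above the separated molecules. Treating the low modes gives a 46.8 kcal/mol barrier at ωB97M-V/def2-TZVP//B3LYP-D3(BJ)/def2-SVP in the gas phase, in free energy (low modes after Grimme, 1 atm), above the separated molecules.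

The standard state is the final setting to change. The molar state gives a 44.4 kcal/mol barrier at ωB97M-V/def2-TZVP//B3LYP-D3(BJ)/def2-SVP in the gas phase, in free energy (harmonic, 1 M), above the separated molecules. Its partner with the low modes treated is a 44.9 kcal/mol barrier at ωB97M-V/def2-TZVP//B3LYP-D3(BJ)/def2-SVP in the gas phase, in free energy (low modes after Grimme, 1 M), above the separated molecules.

From where do we count, then? The two partners also form a complex, and that minimum offers a second zero. From this zero, the step has a 40.0 kcal/mol barrier at ωB97M-V/def2-TZVP//B3LYP-D3(BJ)/def2-SVP in the gas phase, in electronic energy, above the complex of the two partners. Its free-energy counterpart is a 40.4 kcal/mol barrier at ωB97M-V/def2-TZVP//B3LYP-D3(BJ)/def2-SVP in the gas phase, in free energy (low modes after Grimme, 1 M), above the complex of the two partners.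

How far apart do the two zeros lie? Counted from the complex of the two partners the barrier in electronic energy at B3LYP-D3(BJ)/def2-SVP in the gas phase is 8.6 kcal/mol higher than counted from the separated molecules. One caution: in a basis of this size each partner borrows the other's basis functions once the two are close, which lowers the complex and the transition state by a few kcal/mol against the separated molecules (basis-set superposition).

Where does the step lead? The calculation finds a reaction energy of -43.4 kcal/mol at B3LYP-D3(BJ)/def2-SVP in the gas phase, in electronic energy, between the minima at the two ends of the path. The step also has a reaction energy of -41.4 kcal/mol at ωB97M-V/def2-TZVP//B3LYP-D3(BJ)/def2-SVP in the gas phase, in electronic energy, between the minima at the two ends of the path.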